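Problem. For the rearrangement `C[C:2](=O)[O:3][C@H:4]1N[CH2:7]1>>C[C:2](=O)[CH2:7]N[CH:4]=[O:3]`, how high is the barrier, and which of the two breaking bonds, C2-O3 or C7-C4, is further along at the transition state? The convention for the answer is this: the level is B3LYP-D3/TZVP in the gas phase and the energies are given in electronic energy, unless something else is named; a barrier is counted from the reactant as the data set optimised it on its own. The RGD1 data set gives the energies, at B3LYP-D3/TZVP; ours, on the set's geometries, are the bond orders and charges, at B3LYP-D3(BJ)/def2-SVP; the set assigned the saddle point to this reaction with a trained classifier, and it reports no path followed from it at a DFT level. The data set lists this step in the opposite direction: the side told here as the reactant is the one that it lists as the product, and the barrier told here is counted from the data set's own energies of the saddle point and of that side.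

Solution. The structures come first. The reactant `C[C:2](=O)[O:3][C@@H:4]1[CH2:7]N1` is an aziridine whose ring holds C4, C7 and the nitrogen. C4 carries the ester oxygen O3, and O3 carries the acetyl carbon C2. The product `C[C:2](=O)[CH2:7]N[CH:4]=[O:3]` is an open chain. In it the acetyl carbon C2 is bonded to the methylene carbon C7, the nitrogen stands between C7 and C4, and C4 is a formyl carbon with O3 as its carbonyl oxygen. Setting the two drawings side by side gives the list of changes. C7-C4 breaks, and with it the three-membered ring is gone. C2-O3 breaks. C7-C2 forms. C4-O3 rises to a double bond. The four atoms C2, O3, C4 and C7 make up a ring of four at the saddle point, so the acetyl group is handed from oxygen to carbon across that small ring.

What would one say about the height of the barrier from the drawings alone? The forecaster reasoned that a four-membered arrangement of this kind should be poorly aligned for overlap. It reasoned that the acetyl carbon would be pinched between the departing oxygen and the incoming carbon. The forecaster thought that opening the small ring and gaining a second carbonyl group should place the product well below the reactant, and that this should take something off the barrier. It thought that the nitrogen could steady positive character growing on C4. The forecaster concluded that the barrier should be high but not extreme.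

The calculation gives a barrier in electronic energy at B3LYP-D3/TZVP in the gas phase (above the reactant as the data set optimised it on its own) that comes to 64.4 kcal/mol. On the height of the barrier: the blind forecast of 48.0 kcal/mol for the barrier in electronic energy at B3LYP-D3/TZVP in the gas phase (above the reactant as the data set optimised it on its own) came out 16.4 kcal/mol too low. For the energy balance of the two sides the calculation gives a reaction energy in electronic energy at B3LYP-D3/TZVP in the gas phase (between the molecules of the two sides, each as the data set optimised it on its own) that comes to -31.4 kcal/mol. The way back has a reverse barrier in electronic energy at B3LYP-D3/TZVP in the gas phase (above the product as the data set optimised it on its own) that comes to 95.8 kcal/mol.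

Next come the distances at the saddle point. The forecaster expected the new carbon-carbon contact to be long, since it thought the acetyl carbon would not yet be committed to carbon. It expected the ring bond to be stretched a good deal, since it judged that bond to be weakened from the beginning. The calculated geometry has lengths of 1.78 Å for C7-C4 and 1.88 Å for C2-O3 and 2.15 Å for C7-C2 at the transition state. On the ring bond: the forecast of 2.05 Å for C7-C4 came out 0.27 Å too long. On the new bond: the forecast of 2.15 Å for C7-C2 came out exactly right, which counts as a hit.

The last question is how far each bond has changed, and that needs a definition: by bond order is meant the Wiberg bond order in the IAO basis, by charge the IAO charge, at B3LYP-D3(BJ)/def2-SVP on the data set's geometries. The saddle point shows a C7-C4 bond order of 0.47 at the transition state, a C2-O3 bond order of 0.34 and a C7-C2 bond order of 0.33. The fourth bond of the ring shows a C4-O3 bond order of 1.25. On how far each breaking bond has come: C2-O3 has made 71% of its change in bond order, and C7-C4 has made 52% of its change in bond order. For the new bond, C7-C2 has made 34% of its change in bond order. On the two breaking bonds: C2-O3 is further along than C7-C4 at the transition state. The charges on the acetyl carbon and its oxygen are a charge of 0.49 e on C2 at the transition state and a charge of -0.52 e on O3. Over all three bonds, the three forming and breaking bonds have made 52% of their change in bond order on average, and this is a central transition state.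

In short: a barrier of 64.4 kcal/mol in electronic energy at B3LYP-D3/TZVP in the gas phase (above the reactant as the data set optimised it on its own); C2-O3 further along than C7-C4 at the transition state.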